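`C[Si](C)(C)C[C:1]1=[CH:2][CH2:9][O:5][S@:7](=O)[CH2:8]1`

A trimethylsilylmethyl group sits on C1, one end of the ring double bond, in the reaction as drawn: `C[Si](C)(C)C[C:1]1=[CH:2][CH2:9][O:5][S@:7](=O)[CH2:8]1>>C[Si](C)(C)C[C:1]([CH:2]=[CH2:9])=[CH2:8].O=[S:7]=[O:5]`. The step drawn here, read from left to right, is a retro-hetero-Diels-Alder loss of sulfur dioxide from a sultine to a diene.

On the left stands one molecule, `C[Si](C)(C)C[C:1]1=[CH:2][CH2:9][O:5][S@:7](=O)[CH2:8]1`, a six-membered ring of four carbons, one oxygen and one sulfur. C1 carries the silyl side chain and is double-bonded to C2, which bears one hydrogen. C2 is joined to the methylene C9, C9 to O5, O5 to S7, S7 to the methylene C8, and C8 back to C1. S7 also carries a doubly bonded oxygen outside the ring and is a stereocentre as drawn. On the right stand two molecules. One is the diene `[CH2:9]=[CH:2][C:1](=[CH2:8])C[Si](C)(C)C`, an open chain of four carbons with C8 and C9 as its ends and the silyl side chain on C1. The other is sulfur dioxide, `O=[S:7]=[O:5]`, in which S7 holds O5 and the oxygen it already carried. C8-S7 breaks and C9-O5 breaks. No new bond joins atoms that were apart on the left. C8-C1 rises to a double bond, C2-C9 rises to a double bond, and O5-S7 rises to a double bond. C1-C2 drops to a single bond.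

The geometries come from B3LYP-D3(BJ)/def2-SVP and stay the same at both levels; the comparison is of electronic energies in the gas phase; each reaction energy is taken between the separate, relaxed molecules of the two sides. This step's reaction energy reads 13.6 kcal/mol at M06-2X/def2-TZVP and 11.3 kcal/mol at ωB97M-V/def2-TZVP: the reaction energy shifts by -2.3 kcal/mol. For this class (326 counted steps), the median shift is -2.0 kcal/mol and eight of ten fall between -2.5 kcal/mol and -1.1 kcal/mol; this step, one of those counted, lies inside that span. On a further step of the class, the class's rule gives its reaction energy at ωB97M-V/def2-TZVP as the one at M06-2X/def2-TZVP less 2.0 kcal/mol, allowing 0.9 kcal/mol, as far as that span reaches from the median; that margin is on the change of level alone. For this step the rule yields 13.6 kcal/mol less 2.0 kcal/mol, that is 11.6 kcal/mol, where ωB97M-V/def2-TZVP gives 11.3 kcal/mol, a gap of 0.3 kcal/mol, inside the margin.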